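What can be read off the drawing before any number is asked for? The reaction, for the trifluoromethyl member, is `COC(=O)[C:5]1=[C:6](C(F)(F)F)[N:4](C)[C:1](=[O:2])[C:7]1=O>>COC(=O)[C:5](/[C:6](C(F)(F)F)=[N:4]/C)=[C:7]=O.[C-:1]#[O+:2]`. The reactant is a five-membered ring. The isopropoxy member starts from `COC(=O)[C:5]1=[C:6](OC(C)C)[N:4](C)[C:1](=[O:2])[C:7]1=[O:3]`, and the two differ in the group on C6 and in nothing else. In both, N4-C1 and C1-C7 break, and C1 leaves with O2 as carbon monoxide. N4-C6 rises to a double bond, C5-C6 drops to a single bond, C7-C5 rises to a double bond and C1-O2 rises to a triple bond. The ester group sits on C5 in both members. The varied group sits on C6, an atom that keeps all its neighbours and is bonded to N4, one of the two atoms that give up a bond to C1.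

What should such a group do from that position? The forecaster reasoned that C6 would have to accept electron density from N4. It reasoned that the trifluoromethyl group would pull density from C6 and leave N4-C1 primed to break. An isopropoxy group should push density into C6, and that push should strengthen N4-C1. The forecaster expected the trifluoromethyl member to have the lower barrier, and it guessed a size for the gap.

What follows is electronic energy at ωB97M-V/def2-TZVP on geometries from B3LYP-D3(BJ)/def2-SVP in the gas phase wherever nothing else is named, with each barrier counted from the reactant at its lowest located minimum. As for the direction, the blind forecast that the trifluoromethyl member would have the lower barrier holds: the barrier in electronic energy above the reactant at its lowest located minimum at ωB97M-V/def2-TZVP//B3LYP-D3(BJ)/def2-SVP in the gas phase for the isopropoxy member, 43.4 kcal/mol, is higher than that for the trifluoromethyl member, 41.1 kcal/mol. The blind forecast of 3.0 kcal/mol for the gap by which the trifluoromethyl member would lie below the other, both barriers taken in electronic energy above the reactant at its lowest located minimum at ωB97M-V/def2-TZVP//B3LYP-D3(BJ)/def2-SVP in the gas phase, came out 0.7 kcal/mol too large, which counts as a hit. Set as one difference between the members, the barrier in electronic energy above the reactant at its lowest located minimum at ωB97M-V/def2-TZVP//B3LYP-D3(BJ)/def2-SVP in the gas phase of the isopropoxy member lies 2.3 kcal/mol above that of the trifluoromethyl member.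

A barrier is one number; what has to be known now is how each transition state looks. The varied group stands one atom from N4. The bond to ask about next is N4-C1. By bond order is meant the Wiberg bond order in the IAO basis, at B3LYP-D3(BJ)/def2-SVP. How does that bond compare across the pair? The two members are about the same in the N4-C1 distance and the share of its change in bond order that N4-C1 has made, all at the transition state.

The other breaking bond is C1-C7, and its length is the thing to check. C1-C7 at the transition state of the isopropoxy member, 2.26 Å, is longer than that bond at the transition state of the trifluoromethyl member, 2.16 Å. A distance is one measure and the change in bond order another. The share of its change in bond order that C1-C7 has made at the transition state of the isopropoxy member, 72%, is larger than that at the transition state of the trifluoromethyl member, 65%. Where on the path do these structures stand? The transition state is late in both members.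

Where does the step end, once the two molecules have parted? The reaction energy in electronic energy between the separate, relaxed molecules of the two sides at ωB97M-V/def2-TZVP//B3LYP-D3(BJ)/def2-SVP in the gas phase for the trifluoromethyl member, 24.4 kcal/mol, is lower than that for the isopropoxy member, 30.3 kcal/mol. A sceptic also asks how much hangs on the method, and here the barrier in electronic energy above the reactant at its lowest located minimum at B3LYP-D3(BJ)/def2-SVP in the gas phase for the trifluoromethyl member, 43.3 kcal/mol, is lower than that for the isopropoxy member, 47.0 kcal/mol.

Does the barrier go with the C1-C7 distance at the transition state?

In this pair the lower barrier in electronic energy above the reactant at its lowest located minimum at ωB97M-V/def2-TZVP//B3LYP-D3(BJ)/def2-SVP in the gas phase goes with the shorter C1-C7 distance at the transition state.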